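Which bonds change in this step, and how does its barrier stand among the steps of its class? Read from the left of `CC(C)C[N+:8]([B-:4](Cl)(Cl)[CH2:6][CH:1]=[CH2:7])=[CH2:2]>>CC(C)C[N:8]([B:4](Cl)Cl)[CH2:2][CH2:7][CH:1]=[CH2:6]`, N8 carries an isobutyl group, a double bond to the methylene end C2 and a bond to B4, and it bears the formal positive charge. B4 bears the formal negative charge, two chlorines and the allyl group, whose methylene C6 is bonded to boron, with C1 next to it and the terminal methylene C7 double-bonded to C1. As drawn, from left to right, this step is a transfer of the allyl group from boron to the imine carbon within the adduct of an allylborane with an imine, over a ring of six, giving an aminoborane. The new bond C7-C2 forms between the terminal allyl carbon and the imine carbon, and C6-B4 breaks. C7-C1 drops to a single bond, C1-C6 rises to a double bond, and N8-C2 drops to a single bond. In the product, C2 now bears N8 and C7, C6 is a terminal methylene, and B4 bears its two chlorines and N8, with boron and nitrogen formally uncharged. At the saddle point the reacting atoms C7, C2, N8, B4, C6 and C1 form a ring of six atoms, lying roughly as in the boat form of cyclohexane. Barriers from the reactant at its lowest located minimum, in electronic energy, in the gas phase, on geometries optimised at B3LYP-D3(BJ)/def2-SVP. This step's barrier reads 14.3 kcal/mol at B3LYP-D3(BJ)/def2-SVP and 18.7 kcal/mol at ωB97M-V/def2-TZVP, a move by +4.4 kcal/mol. Among the 192 steps of its class computed alike the median move is +3.8 kcal/mol; between +2.8 kcal/mol and +4.7 kcal/mol lie eight of ten: this step lies inside that span. For a next step of this class computed alike, add the class's median to its barrier at B3LYP-D3(BJ)/def2-SVP and allow 1.0 kcal/mol either way for the barrier at ωB97M-V/def2-TZVP: it held in eight of ten or more of these steps. Left as they are, this step's two barriers are 4.4 kcal/mol apart; with the median added the sum reads 18.1 kcal/mol and misses by 0.6 kcal/mol: within the allowance. This step is one of the 192 steps counted.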